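The structure is `C[C@@H](O[C@@H]1[C@@H](c2ccc(F)cc2)[C@H:8]([CH2:5][OH:7])[N:4]([C:1]([CH3:3])=[O:6])[CH2:2]1)c1cc(C(F)(F)F)cc(C(F)(F)F)c1`. At the far end, a bis(trifluoromethyl)phenyl ring carries a carbon bearing a methyl group, and this carbon links through an ether oxygen to a pyrrolidine ring. The next ring carbon holds a fluorophenyl group, and its neighbour C8 holds the hydroxymethyl group C5-O7. C8 is bonded to the ring nitrogen N4, and N4 is bonded in turn to the ring methylene C2. N4 also carries the acetyl group, made of carbonyl carbon C1, oxygen O6 and methyl C3. No bond forms or breaks: this is a turn around the carbon-nitrogen bond in a tertiary amide. The moving part is C1-N4, the bond joining the acetyl group to the ring. Behind the structures and energies stands the neural network potential OrbMol v2.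

The forecaster, given a note on the starting form, the drawing and the kind of step, and no number, took the main cost to be breaking the conjugation of the N4 lone pair with the carbonyl, at the usual level for a simple tertiary acetamide in the gas phase. It then turned to the hydroxymethyl group on C8: at the start O6 faced C8, O7 could donate a hydrogen bond to O6, and this made the start unusually stable and added to the barrier as that bond stretched or broke. It added only a little, reasoning that a weakened contact with O6, or a lean of the hydroxyl toward the pyramidal nitrogen, recovered part of the loss at the saddle. At the end, it reasoned, O6 faced the unhindered C2 while methyl C3 sat against the branched C8, the internal hydrogen bond was gone, and the hydroxyl found only weak substitutes such as the electron cloud of the fluorophenyl ring. Some relief at O6 did not compensate, so it placed the end above the start. At the saddle it saw the nitrogen lone pair lose its overlap with the carbonyl and the nitrogen pyramidalise, and it therefore took C1-N4 to stretch almost to a single bond.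

The scale is gas-phase electronic energy, from the starting form. The computation finds a saddle point 8.3 kcal/mol above the start. The path was followed from a single initial conformer. Counted from the start, the final form is 6.4 kcal/mol lower. The profile also contains a return barrier of 14.7 kcal/mol. C8 and C2 trade places: C8 is on the side of O6 before the turn, C2 after the turn. The torsion angle O6-C1-N4-C2 reads 60° at the transition state, against about 155° before the turn and about 10° after the turn. The torsion O6-C1-N4-C8 moves from about 10° before the turn to -57° in the transition state and to about 175° after the turn. At the transition state both groups on N4 lean toward O6, one on each face of the carbonyl plane. C1-N4 is 1.45 Å in the transition structure, against 1.37 Å before the turn and 1.37 Å after the turn. The sum of the three bond angles at N4 reads about 330° at the saddle point, against 353° before the turn and 359° after the turn. Before the turn C1-O6 is 1.21 Å, at the transition state 1.21 Å, after the turn 1.22 Å. C1-C3 moves from 1.52 Å before the turn to 1.50 Å in the transition state and to 1.51 Å after the turn. OrbMol v2 mimics ωB97M-V with def2-TZVPD. C8-C5 turns as well on the way, and the torsion angle N4-C8-C5-O7 runs from about -65° through -53° in the transition structure to about -105°. Just one of the two ways over the top was calculated. The guess for the barrier, 19.5 kcal/mol, was 11.2 kcal/mol too high. The guess for end minus start, 4.0 kcal/mol, turned out 10.4 kcal/mol too high. The guess of 1.45 Å for the axis at the transition state met the computed value.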